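Notes to self on the cycloaddition `FC(F)(F)[C:9]([CH:5]=[CH2:1])=[O:4].C1C[CH:2]=[CH:3]O1>>FC(F)(F)[C:9]1=[CH:5][CH2:1][C@@H:3]2OCC[C@@H:2]2[O:4]1`. Start with what the drawings show. In `FC(F)(F)[C:9]([CH:5]=[CH2:1])=[O:4]` the trifluoromethyl group sits on C9, the carbonyl carbon, which carries O4 and is joined to C5; C5 is joined to the methylene end C1. In `C1C[CH:2]=[CH:3]O1` the ring oxygen is attached to C3, while C2 has a ring methylene as its neighbour. The product `FC(F)(F)[C:9]1=[CH:5][CH2:1][C@@H:3]2OCC[C@@H:2]2[O:4]1` has two fused rings that share C2 and C3.

Bond bookkeeping from the drawings: C1-C3 forms and O4-C2 forms. C1-C5 drops to a single bond, C9-O4 drops to a single bond, C3-C2 drops to a single bond, and C5-C9 rises to a double bond. At the saddle point the reacting atoms form a ring of six atoms, and the approach is endo. The saddle point and the minima on both sides were optimised at B3LYP-D3(BJ)/def2-SVP in the gas phase; every other level named below is a single point on those geometries.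

Questions to keep open while reading on. How high is the barrier at the level of the geometries? What does each of the other levels give for it? What is the part of the dispersion term?

Convention for everything below: energies are given in electronic energy at B3LYP-D3(BJ)/def2-SVP in the gas phase, unless something else is named, and a barrier is counted from the separated molecules.

For the barriers themselves, with the saddle point and the minima on both sides kept as optimised at B3LYP-D3(BJ)/def2-SVP, the barrier in electronic energy above the separated molecules in the gas phase comes to 12.5 kcal/mol at B3LYP-D3(BJ)/def2-SVP, 20.4 kcal/mol at B3LYP/6-31G(d), 21.1 kcal/mol at B3LYP/def2-SVP, 20.4 kcal/mol at M06-2X/def2-TZVP and 21.1 kcal/mol at ωB97M-V/def2-TZVP.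

The reaction energies get their own paragraph. The level of the geometries yields a reaction energy in electronic energy between the separate, relaxed molecules of the two sides at B3LYP-D3(BJ)/def2-SVP in the gas phase that comes to -34.9 kcal/mol. Next in my order of levels comes a reaction energy in electronic energy between the separate, relaxed molecules of the two sides at B3LYP/6-31G(d)//B3LYP-D3(BJ)/def2-SVP in the gas phase that comes to -27.4 kcal/mol. Then there is a reaction energy in electronic energy between the separate, relaxed molecules of the two sides at B3LYP/def2-SVP//B3LYP-D3(BJ)/def2-SVP in the gas phase that comes to -28.3 kcal/mol. After that I have a reaction energy in electronic energy between the separate, relaxed molecules of the two sides at M06-2X/def2-TZVP//B3LYP-D3(BJ)/def2-SVP in the gas phase that comes to -35.2 kcal/mol. To close this set, I note a reaction energy in electronic energy between the separate, relaxed molecules of the two sides at ωB97M-V/def2-TZVP//B3LYP-D3(BJ)/def2-SVP in the gas phase that comes to -34.6 kcal/mol.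

Now the shifts of the barrier, same order of levels. Set against B3LYP-D3(BJ)/def2-SVP, B3LYP/6-31G(d)//B3LYP-D3(BJ)/def2-SVP raises the barrier, counted from the separated molecules, by 7.9 kcal/mol, both in electronic energy in the gas phase. As for the dispersion term, at B3LYP-D3(BJ)/def2-SVP, in electronic energy, the D3(BJ) dispersion term lowers the barrier, counted from the separated molecules, by 8.6 kcal/mol. Set against B3LYP-D3(BJ)/def2-SVP, M06-2X/def2-TZVP//B3LYP-D3(BJ)/def2-SVP raises the barrier, counted from the separated molecules, by 7.9 kcal/mol, both in electronic energy in the gas phase. Set against B3LYP-D3(BJ)/def2-SVP, ωB97M-V/def2-TZVP//B3LYP-D3(BJ)/def2-SVP raises the barrier, counted from the separated molecules, by 8.6 kcal/mol, both in electronic energy in the gas phase.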